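Question: in the reaction `Cc1cc(C#N)cc(C)c1Oc1cc(Nc2ccc(C#N)cc2)n[c:9]([Cl:2])c1.C[S-:3]>>Cc1cc(C#N)cc(C)c1Oc1cc(Nc2ccc(C#N)cc2)n[c:9]([S:3]C)c1.[Cl-:2]`, which bonds change in this one step, what does the transition state look like, and how large is the barrier?

Answer: C9 is a carbon of a six-membered ring that holds one ring nitrogen. C9 bears the chlorine Cl2, and its two ring neighbours are that nitrogen and a ring carbon carrying hydrogen. The other ring neighbour of the nitrogen bears an amino nitrogen linked to a benzene ring with a cyano group. The ring carbon opposite the ring nitrogen bears an oxygen linked to a second benzene ring, which carries two methyl groups and a cyano group. The attacking partner is a sulfur, S3, with a methyl group and a formal negative charge. Comparing the two sides of the drawing, one bond forms, C9-S3, and one breaks, C9-Cl2.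

The change drawn is an attack of an anionic nucleophile on an aromatic carbon that carries a halogen.

Three questions are open. How far has each of the two bonds changed at the saddle point? Which partner gives up charge there? How high is the barrier, and where does the step finish?

Bond orders (Wiberg) and charges are those of GFN2-xTB.

The computed structures have a C9-Cl2 distance of 1.75 Å at the start of the path. Against this stands C9-S3 at 2.45 Å and C9-Cl2 at 1.78 Å at the saddle point. For the new bond, the comparison is C9-S3 measuring 1.76 Å at the path's end.

In terms of bonding, the saddle point has C9-S3 with a bond order of 0.34 at the saddle and C9-Cl2 with a bond order of 0.92. As for the partners, the methanethiolate has given up charge at the transition state, and the substrate has taken up charge at the saddle point.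

Now the energies: the scale is gas-phase free energy (1 atm, 298 K, low modes after Grimme), from the complex of both partners, unless said otherwise.

Both energies and geometries come from OrbMol v2, a neural network potential.

For the height of this step, the calculation finds a barrier that comes to 9.9 kcal/mol. The step closes with a reaction energy that comes to -28.8 kcal/mol between the minima at either end, where the products lie together as one complex. The barrier belongs to a single initial conformer. The potential aims to copy ωB97M-V in def2-TZVPD. The energy of the saddle point was lowered by three tenths of a kcal/mol, a correction fitted to DFT on steps of this kind.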